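`COC(OC)/[N:5]=[CH:7]/[O:3][C:8](C)=O>>COC(OC)[N:5]([CH:7]=[O:3])[C:8](C)=O`

`CC(C)/[N:5]=[CH:7]/[O:3][C:8](C)=O>>CC(C)[N:5]([C:8](C)=O)[CH:7]=[O:3]`

Each of the two reactions drawn here, read from left to right, is a Mumm rearrangement.

The single change between the two structures is the group on N5: a dimethoxymethyl group in the dimethoxymethyl member, an isopropyl group in the isopropyl member. The rest of the reactant is the same in both. N5 is double-bonded to C7, C7 carries one hydrogen and a single bond to O3, and O3 carries an acetyl group through its carbonyl carbon, C8. In both reactions the acetyl group moves from oxygen to nitrogen: the N5-C8 bond forms and the O3-C8 bond breaks. In the same step, C7-O3 rises to a double bond and C7-N5 drops to a single bond. The changed group is attached directly to N5, an atom that gains a bond. Its attached carbon carries a hydrogen and two methoxy groups in the dimethoxymethyl member, and a hydrogen and two methyl groups in the isopropyl member. No bond within the group forms or breaks. Each product is an imide: N5 carries the changed group, a formyl group made up of C7 and O3, and the acetyl group through C8.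

The zero of both barriers is the reactant at its lowest located minimum; a gap is called only where it is larger than 1.0 kcal/mol; both media use one set of geometries, optimised in the gas phase; all barriers here are electronic energies from one level, B3LYP-D3(BJ)/def2-SVP.

The barriers in the gas phase are 21.5 kcal/mol for the dimethoxymethyl member and 23.5 kcal/mol for the isopropyl member: the dimethoxymethyl member has the lower barrier, by 2.0 kcal/mol.

The dimethoxymethyl member's barrier stands at 21.9 kcal/mol and the isopropyl member's at 22.7 kcal/mol in a conductor-like polarizable continuum model of acetonitrile: 0.8 kcal/mol apart, and so too close to call.

The barriers move by +0.4 kcal/mol for the dimethoxymethyl member and by -0.8 kcal/mol for the isopropyl member between the gas phase and the conductor-like model of acetonitrile; with its sign, as the isopropyl member's barrier less the dimethoxymethyl member's, the gap reads +2.0 kcal/mol and then +0.8 kcal/mol: a move of 1.2 kcal/mol.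

Across 136 counted pairs of 109 reactions in this class, a barrier's move has a median size of 0.7 kcal/mol, a gap's move one of 0.5 kcal/mol, and eight of ten gaps move by no more than 1.0 kcal/mol; where the gap is called in the gas phase, in 70 pairs, the order holds in the conductor-like model of acetonitrile in 51, turns in none and is too close to call in 19; the count takes in this pair too.

As for a further pair of this class, take the gap in the gas phase as the estimate of the gap in the conductor-like model of acetonitrile, usually to within 1.0 kcal/mol; a single barrier moves further, though by less than twice as much: 0.7 kcal/mol in the median against 0.5 kcal/mol; these numbers are on the change of medium alone, not on how true the continuum model is.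

Here the gap moves by 1.2 kcal/mol, which is beyond the allowance of 1.0 kcal/mol; the pair's order, called in the gas phase, comes too close to call in the conductor-like model of acetonitrile.

How often such an estimate holds was counted on some computed cases of the class; for further cases it may hold less often.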